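Let us start at the whiteboard with what the forecaster could see, and what it could not. It had the two structures, the list of bonds that change, and the question of how the step runs; it had none of the calculation's numbers. So we write the step up just as it was drawn: `CO[C:9](=O)[C@@:6]1(C)[CH:2]=[CH:5][CH:8]=[CH:4]1>>CO[C:9](=O)[C@@H:2]1[C:6](C)=[CH:4][CH:8]=[CH:5]1`.

The left side shows a five-membered ring of carbons. C9 is the carbonyl carbon of the ester group, and it is bound to C6, the ring carbon that also carries the methyl group. C2-C5 and C8-C4 are drawn double, with C5-C8 single between them. On the right, C9 stands on C2, which still carries a hydrogen, and C6 with its methyl group belongs to the diene. C9-C6 breaks and C9-C2 forms. In the ring, C6-C4 and C5-C8 each rise to a double bond, while C2-C5 and C8-C4 each drop to a single bond.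

As drawn, from left to right, this step is a [1,5]-sigmatropic shift of an acyl group around a cyclopentadiene ring.

The forecaster pictured C9 bridging C6 and C2 at the saddle point, with a partial bond to each. The forecaster reasoned that a carbonyl carbon with a methoxy group should suit this bridging far better than a plain alkyl carbon. The empty orbital of the carbonyl should accept density from the ring fragment as it develops. The walk of a carbonyl group should therefore be considerably easier than the same shift of a methyl group, yet it should still need a thermal push. The forecaster reasoned that the step should be mildly downhill, since the methyl group would land on a double bond and give a more substituted diene. A step of that kind should have its transition state near the midpoint of the bond exchange, and the forecaster judged it central. C9 should stand roughly equidistant from C2 and C6, with the forming bond perhaps slightly shorter than the breaking one, since the product side should be favoured; here the forecaster had the Hammond postulate backwards, for a downhill step tends to have a more reactant-like transition state.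

Now we go to the calculation, and we begin with geometry. Take the bond that C9 makes to C2. Its two reference points in the optimised structures are C9-C2 measuring 1.52 Å at the product end of the path and C9-C2 measuring 1.88 Å at the transition state. The forecast of 2.15 Å for C9-C2 was 0.27 Å too long.

Now take the bond that C9 gives up. The computed path has C9-C6 measuring 1.53 Å at the reactant end of the path and C9-C6 measuring 1.89 Å at the transition state. The forecast of 2.20 Å for C9-C6 was 0.31 Å too long. Side by side on the board, C9-C2 at the transition state, 1.88 Å, and C9-C6, 1.89 Å, are about the same.

Lengths are one ruler, and we want a second one. For what comes next, the charges are IAO charges and the bond orders are of Wiberg's kind, in the IAO basis, at B3LYP-D3(BJ)/def2-SVP. The two bonds that C9 shares appear as C9-C2 with a bond order of 0.43 at the transition state and C9-C6 with a bond order of 0.44. In the ring, the same structure has C6-C4 with a bond order of 1.31 and C5-C8 with a bond order of 1.42. Across from these stand C2-C5 with a bond order of 1.36 and C8-C4 with a bond order of 1.46.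

How far along is the exchange at the saddle point? C9-C2 stands at 46% of its change in bond order, and C9-C6 stands at 53% of its change in bond order. On average the two forming and breaking bonds stand at 50% of their change in bond order. The calculation also assigns the exchange a synchronicity of 0.92 at the transition state. On the position of the saddle point, the blind forecast that the transition state would be central holds: the saddle point is central. Along the path the bonds change in one stage.

We can also look at the migrating carbon and at the two ring carbons it links. For the carbon in motion, we write down C9 with a charge of 0.52 e at the reactant end of the path and C9 with a charge of 0.51 e at the transition state. The ring carbon it departs from has C6 with a charge of -0.01 e at the reactant end of the path and C6 with a charge of 0.01 e at the transition state. The ring carbon it arrives at has C2 with a charge of -0.15 e at the reactant end of the path and C2 with a charge of -0.15 e at the transition state.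

That leaves the energies, and here the level is ωB97M-V/def2-TZVP//B3LYP-D3(BJ)/def2-SVP in the gas phase and the energies are given in electronic energy, unless something else is named; a barrier is counted from the reactant at its lowest located minimum. Between the two sides of the board, the calculation arrives at a -3.4 kcal/mol reaction energy in electronic energy between the separate, relaxed molecules of the two sides at ωB97M-V/def2-TZVP//B3LYP-D3(BJ)/def2-SVP in the gas phase.

What does a surrounding continuum do to the climb? Going from the gas phase to the SMD (solvation model based on density) continuum model of toluene at B3LYP-D3(BJ)/def2-SVP, in electronic energy, moves the barrier, counted from the reactant at its lowest located minimum, by 0.4 kcal/mol, which counts as about the same. For the polar case, going from the gas phase to the SMD (solvation model based on density) continuum model of acetonitrile at B3LYP-D3(BJ)/def2-SVP, in electronic energy, moves the barrier, counted from the reactant at its lowest located minimum, by 0.7 kcal/mol, which counts as about the same.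

Last comes the height of the climb itself, across the functionals we have on the board. Keeping the structures of the saddle point and of the minima on both sides as B3LYP-D3(BJ)/def2-SVP gave them, the barrier in electronic energy above the reactant at its lowest located minimum in the gas phase is 27.9 kcal/mol at B3LYP-D3(BJ)/def2-SVP, 26.1 kcal/mol at PBE0-D3(BJ)/def2-SVP, 30.4 kcal/mol at ωB97X-D/6-311+G(d,p), 30.1 kcal/mol at ωB97X-D/def2-TZVP and 30.7 kcal/mol at ωB97M-V/def2-TZVP. The blind forecast of 26.0 kcal/mol for the barrier in electronic energy above the reactant at its lowest located minimum at ωB97M-V/def2-TZVP//B3LYP-D3(BJ)/def2-SVP in the gas phase was 4.7 kcal/mol too low.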